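For the step `C[O:1][C:5](C)(C)[CH2:7][O:8]N>>C[O:1][CH2:7][C:5](C)(C)[O:8]N`, which bonds change, what stands at the reacting atoms, and what does the calculation give for the barrier of this step beside the other steps of its class?

C5-O8 and C7-O1 must form, and C5-O1 and C7-O8 must break. The steps of one class all share one pattern of changing bonds between the same elements; in this step two carbon-oxygen bonds form and two carbon-oxygen bonds break; the members are steps that start from one molecule, taken from two public data sets and computed anew. For the class it counts which bonds change and which of them share an atom, nothing else in the molecule; no member has more than 9 non-hydrogen atoms.

The reactant is an open chain with no ring and no double bond, and no atom in it carries a formal charge. C5 bears two methyl groups besides O1 and C7, and it has no hydrogen. C7 is a methylene carbon, with two hydrogens, bound to C5 and to O8. O1 bears a methyl group, as the oxygen of a methoxy group. O8 bears an amino group through its bond to nitrogen. The two oxygens therefore stand on neighbouring carbons, one on the carbon with the two methyl groups and one on the methylene carbon. The reacting atoms are C5, C7, O1 and O8, and at the saddle point they form a ring. New in the product are the bond from the methoxy oxygen O1 to the methylene carbon C7 and the bond from O8, with its amino group, to C5, the carbon with the two methyl groups. Both sides hold the same atoms, so the product is an isomer of the reactant.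

Counted from the minimum at the reactant end of the path: electronic energies, gas phase, geometries from B3LYP-D3(BJ)/def2-SVP throughout. Between M06-2X/def2-TZVP and ωB97M-V/def2-TZVP this step's barrier moves by -5.7 kcal/mol: from 85.9 kcal/mol to 80.2 kcal/mol. Among the 127 steps of its class computed alike the median move is -5.4 kcal/mol; between -6.3 kcal/mol and -3.8 kcal/mol lie eight of ten: this step lies inside that span. The barrier at ωB97M-V/def2-TZVP of a next step computed alike is estimated by its barrier at M06-2X/def2-TZVP with the class's median added, give or take 1.6 kcal/mol: in the class itself that held for eight of ten or more of the steps. This step's own two misses: 5.7 kcal/mol with nothing added, 0.3 kcal/mol with the median added (80.5 kcal/mol against 80.2 kcal/mol); the second is within the allowance. This step is one of the 127 steps counted.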